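Which bonds are made and broken in `C[C:6]1=[C:4](Cl)[C:9](=[O:5])[C:7](=[O:1])[O:8]1>>C[C:6]([C:4](Cl)=[C:9]=[O:5])=[O:8].[C-:7]#[O+:1]`, and what is each molecule on the two sides?

The step drawn here, read from left to right, is a loss of carbon monoxide from a furan-2,3-dione to an alpha-oxoketene.

O8-C7 and C7-C9 break, and no bond forms between atoms that are apart in the reactant. The reactant `C[C:6]1=[C:4](Cl)[C:9](=[O:5])[C:7](=[O:1])[O:8]1` is a five-membered ring of O8, C7, C9, C4 and C6, with a double bond drawn between C4 and C6. C6 bears a methyl group and C4 a chlorine atom, while C7 carries O1 and C9 carries O5, each as a carbonyl oxygen. The loss of the two bonds opens the ring and releases C7 with O1 as `[C-:7]#[O+:1]`, drawn with a triple bond, a negative formal charge on C7 and a positive one on O1. The other product, `C[C:6](=[O:8])[C:4](Cl)=[C:9]=[O:5]`, is an open chain. In it, O8-C6 rises to a double bond, giving a ketone carbonyl at the methyl-bearing carbon. C4-C6 drops to a single bond. C9-C4 rises to a double bond, which completes the ketene unit of C4, C9 and O5.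

By reaction energy is meant the difference between the separate, relaxed molecules of the two sides; both levels are run on one set of geometries, from B3LYP-D3(BJ)/def2-SVP; the energies are electronic, in the gas phase.

This step's reaction energy is 25.6 kcal/mol at B3LYP-D3(BJ)/def2-SVP and 18.8 kcal/mol at ωB97M-V/def2-TZVP; that is a shift of -6.8 kcal/mol.

Among the 350 steps counted for this class, shifts run from -8.7 kcal/mol to -6.3 kcal/mol in eight cases of ten, with a median of -8.0 kcal/mol; among those counted, this step lies inside that span.

For a further step of this class, take 8.0 kcal/mol off the value at B3LYP-D3(BJ)/def2-SVP, and the result estimates its reaction energy at ωB97M-V/def2-TZVP, with a margin of 1.7 kcal/mol, that span's farthest reach from its median; what the margin covers is the shift's spread among the counted steps, not the error of either level.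

Applied to this step, the rule turns 25.6 kcal/mol into 17.6 kcal/mol (less 8.0 kcal/mol), where ωB97M-V/def2-TZVP gives 18.8 kcal/mol, a gap of 1.2 kcal/mol, inside the margin.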